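`COC(=O)[C:1](C#N)=[N+:6]=[N-:7].C[Se][CH:2]=[CH2:5]`

The reacting carbon C1 of `COC(=O)[C:1](C#N)=[N+:6]=[N-:7]` bears a methyl ester group and a cyano group, and the reacting carbon C2 of `C[Se][CH:2]=[CH2:5]` bears a selenium atom with a methyl group on it; the right side is the single molecule `COC(=O)[C@@:1]1(C#N)[N:6]=[N:7][CH2:5][C@H:2]1[Se]C`.

As drawn, from left to right, this step is a 1,3-dipolar cycloaddition of a diazo compound to an alkene.

What does each molecule bring to the step? The diazo compound has C1 double-bonded to N6, with a formal positive charge on N6 and a formal negative charge on the terminal nitrogen N7. The alkene has its double bond between C2 and C5, and C5 is a methylene end with no group on it.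

Which bonds are new on the right? C1-C2 forms, joining the carbon with the ester and cyano groups to the carbon with the selenium. N7-C5 forms, joining the terminal nitrogen to the methylene end.

Which bonds are gone? No pair of bonded atoms comes apart as drawn. C1-N6 drops to a single bond, and C2-C5 drops to a single bond. The formal charges on N6 and N7 are absent from the right side.

What has been built? C1, N6, N7, C5 and C2 make up a ring of five atoms. C1 and C2 are neighbours in that ring, and each is drawn with a defined configuration.

In this class two molecules become one; for both reaction energies the reactant side's energy is taken off the product side's: a difference between the separate, relaxed molecules of the two sides; the geometries, the harmonic frequencies and the energies all come from one level, B3LYP-D3(BJ)/def2-SVP in the gas phase; each species counts as an ideal gas at 1 atm, 298.15 K.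

The correction of this step is +17.9 kcal/mol: its reaction energy is -23.1 kcal/mol in electronic energy and -5.2 kcal/mol in free energy.

Two molecules end as one, so free motion has turned into vibration: the entropy term alone comes to +15.1 kcal/mol; the rest of the correction, +2.8 kcal/mol, is zero-point energy and thermal enthalpy.

Taking every class together, over 22,021 computed steps in which two molecules become one, none larger than 28 non-hydrogen atoms, the correction has a median of +18.1 kcal/mol, and four in five lie between +16.1 kcal/mol and +19.7 kcal/mol; for a step whose class is not counted, that gives: electronic reaction energy plus 18.1 kcal/mol, margin 2.0 kcal/mol. That margin comes from the classes counted, most of them cycloadditions, and does not hold for every class: many steps that join two molecules add only about 15 kcal/mol.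

Among 719 counted steps of this class the median correction is +18.4 kcal/mol; +17.2 kcal/mol to +19.5 kcal/mol holds four in five; this step's own correction lies inside that range.

On a further step of the class the estimate of the reaction energy in free energy is its electronic reaction energy plus 18.4 kcal/mol, give or take 1.2 kcal/mol, as far as that range reaches from the median; both margins are on the correction between the two kinds of energy, neither on the level's own error.

On this step the coarser rule gives -5.0 kcal/mol against -5.2 kcal/mol computed: 0.2 kcal/mol apart, inside the coarser rule's margin of 2.0 kcal/mol.

The class's rule on this step: -23.1 kcal/mol plus 18.4 kcal/mol gives -4.7 kcal/mol, 0.5 kcal/mol from the computed -5.2 kcal/mol, inside the class's margin of 1.2 kcal/mol; here the coarser rule comes nearer.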